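Question: how high is the barrier for the transfer of two hydrogens from ammonia borane `[BH3-:8][NH3+:5]` to the imine `C/[N:3]=[CH:4]/C(C)C`, and how does the number depend on the kind of energy quoted?

The imine carbon C4 bears an isopropyl group, and the imine nitrogen N3 bears a methyl group. In the partner, H8 sits on B8 and H5 sits on N5, with a formal negative charge on boron and a formal positive charge on nitrogen. H8-C4 and H5-N3 form, B8-H8 and H5-N5 break, and C4-N3 drops to a single bond.

The forecaster reasoned that the hydride-like H8 should go to the electrophilic C4 and that the proton-like H5 should go to the basic N3. It reasoned that both transfers should share one transition state and that charge separation should thereby be avoided. It expected the methyl group on N3 to help the proton transfer. It expected the isopropyl group on C4 to hinder the approach of the boron hydride and to weaken the electrophilicity of C4 by induction. The forecaster concluded that the barrier should lie somewhat above that of a small aldimine. It also reasoned that hydrogenating an imine should be exothermic. The forecaster argued that the boron-nitrogen pi interaction in the planar product should compensate for the two bonds lost from the donor.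

Barriers are counted from the separated molecules; unless something else is named they are given in electronic energy, in the gas phase, at ωB97M-V/def2-TZVP//B3LYP-D3(BJ)/def2-SVP. The calculation gives an 11.8 kcal/mol barrier in electronic energy above the separated molecules at ωB97M-V/def2-TZVP//B3LYP-D3(BJ)/def2-SVP in the gas phase. The blind forecast of 22.0 kcal/mol for the barrier in electronic energy above the separated molecules at ωB97M-V/def2-TZVP//B3LYP-D3(BJ)/def2-SVP in the gas phase was 10.2 kcal/mol too high.

Zero-point energy is the first correction, and with it the saddle point stands at a 10.3 kcal/mol barrier in electronic energy with zero-point energy above the separated molecules at ωB97M-V/def2-TZVP//B3LYP-D3(BJ)/def2-SVP in the gas phase. The enthalpy stage brings a 9.4 kcal/mol barrier in enthalpy above the separated molecules at ωB97M-V/def2-TZVP//B3LYP-D3(BJ)/def2-SVP in the gas phase.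

The free energy of activation is the difference in Gibbs free energy between the saddle point and the separated molecules, the quantity that enters the rate of the step. Here the calculation arrives at a 21.5 kcal/mol barrier in free energy (harmonic, 1 atm) above the separated molecules at ωB97M-V/def2-TZVP//B3LYP-D3(BJ)/def2-SVP in the gas phase; put as a shift, going from electronic energy to free energy (harmonic, 1 atm) at B3LYP-D3(BJ)/def2-SVP in the gas phase raises the barrier, counted from the separated molecules, by 9.7 kcal/mol. Treating the low modes after Grimme yields a 21.8 kcal/mol barrier in free energy (low modes after Grimme, 1 atm) above the separated molecules at ωB97M-V/def2-TZVP//B3LYP-D3(BJ)/def2-SVP in the gas phase. The standard state is the remaining choice: the harmonic treatment gives a 19.6 kcal/mol barrier in free energy (harmonic, 1 M) above the separated molecules at ωB97M-V/def2-TZVP//B3LYP-D3(BJ)/def2-SVP in the gas phase, and the Grimme treatment gives a 19.9 kcal/mol barrier in free energy (low modes after Grimme, 1 M) above the separated molecules at ωB97M-V/def2-TZVP//B3LYP-D3(BJ)/def2-SVP in the gas phase.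

Turning from the saddle point to the two sides of the equation, the step has a -27.2 kcal/mol reaction energy in electronic energy between the separate, relaxed molecules of the two sides at ωB97M-V/def2-TZVP//B3LYP-D3(BJ)/def2-SVP in the gas phase. The blind forecast of -17.0 kcal/mol for the reaction energy in electronic energy between the separate, relaxed molecules of the two sides at ωB97M-V/def2-TZVP//B3LYP-D3(BJ)/def2-SVP in the gas phase was 10.2 kcal/mol too high.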